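A: The first reaction is `C1[C@H:6]([CH3:14])[C@@H:2]1[C:11]#[N:13]>>C1[CH2:6][CH2:14][N:13]=[C:11]=[CH:2]1`, and the second reaction is `C=[C:9]([C:8](N)=O)/[C:7](O)=[CH:12]\C>>C=[C:9]=[C:7](O)[C@@H:12](C)[C:8](N)=O`.

B: Take the cyano group in the first reaction and say what it stands on.

A: It stands on C2, one atom of a three-membered ring. The other ring atoms are C6 and a methylene carbon that bears no label. C6 carries a methyl group, whose carbon is C14, and H14 is one of the three hydrogens on that methyl group. The cyano group itself is C11 triple-bonded to N13. One molecule goes in: a cyclopropane with a nitrile on one ring carbon and a methyl group on its neighbour.

B: Now the product side, and C6-C2 in the ring.

A: C6-C2 breaks, and the three-membered ring opens. C14-N13 forms, and a new ring closes through the methylene carbon, C6, C14, N13, C11 and C2, six atoms in all. H14 changes carbon: C14-H14 breaks and C6-H14 forms. Two bonds form and two break. The methyl carbon of the reactant is now a ring atom bonded to nitrogen.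

B: N13 now has a bond to C14, and the cyano group cannot stay as drawn.

A: C11-N13 drops to a double bond and C2-C11 rises to a double bond, so C2, C11 and N13 make up a chain of two cumulated double bonds inside the six-membered ring. C2 keeps its one hydrogen. C6 ends with two hydrogens, C14 with two, and the unlabelled methylene stays bonded to C2 and to C6. The product thus has a ring nitrogen and, at C11, a carbon with two double bonds.

B: C2 and C6 carry stereo marks in the reactant.

A: The product drawing marks neither atom. At the transition state the reacting atoms C6, H14, C14, N13, C11 and C2 form a ring of six atoms. The level is ωB97M-V/def2-TZVP on geometries from B3LYP-D3(BJ)/def2-SVP in the gas phase throughout; each barrier is counted from the minimum at the reactant end of the path. Zero-point and thermal terms come from a frequency calculation at B3LYP-D3(BJ)/def2-SVP, at 298.15 K. The first reaction's barrier in kcal/mol: electronic energy 84.5; with zero-point energy 80.6; enthalpy 80.5; free energy (harmonic, 1 atm) 80.9; free energy (low modes after Grimme, 1 M) 80.9.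

B: Move to the second reaction and the amide group on C9.

A: The reactant is an open chain, a diene with two carbon-carbon double bonds joined through a single bond. A terminal methylene is double-bonded to C9. C9 also carries the amide group through its carbonyl carbon C8, and C9 is joined to C7. C7 bears a hydroxyl group and is double-bonded to C12. C12 bears a methyl group and one hydrogen. One molecule goes in here too, with the amide group and the hydroxyl group on the two inner carbons of the diene.

B: C8-C9 is the bond to watch.

A: C8-C9 breaks and C8-C12 forms, so the amide group moves from C9 across C7 to C12. One bond forms and one breaks. Every hydrogen stays on its atom in the drawing. C7-C9 rises to a double bond and C7-C12 drops to a single bond. The terminal methylene, C9 and C7 now make up a chain of two cumulated double bonds, and the hydroxyl group stays on C7.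

B: C12 now carries a hydrogen, the methyl group, C7 and C8.

A: Those are four different partners, and the product drawing marks C12 as a stereocentre. At the transition state the reacting atoms C8, C9, C7 and C12 form a ring of four atoms. The barrier of the second reaction, kind by kind, in kcal/mol: 80.5 (electronic energy), 78.6 (with zero-point energy), 78.3 (enthalpy), 79.3 (free energy, harmonic, 1 atm), 78.9 (free energy, low modes after Grimme, 1 M).

B: The amide group stays whole through the shift: C8 keeps its oxygen and its nitrogen.

A: Moving the standard state from 1 atm to 1 M leaves both free-energy barriers as they are: in each reaction one species goes in and one saddle point comes out. What is left of the last step once the standard state is set aside, about 0.0 in the first reaction and about -0.3 kcal/mol in the second, is the low modes' treatment after Grimme.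

B: Count the hydrogens in the two reactants, beginning with the methyl group on the ring.

A: The first reaction's reactant has seven, all on carbon. Three stand on the methyl group, two on the ring methylene, one on C6 and one on C2. The second reaction's reactant has nine: two on the terminal methylene, two on the amide nitrogen, one on the hydroxyl oxygen, one on C12 and three on the methyl group.

B: The three-membered ring has no counterpart in the second reaction.

A: The first reaction opens one ring and closes another, and the second reaction stays an open chain from start to end. Both end with a chain of two cumulated double bonds, in the first reaction on two carbons and a nitrogen, in the second on three carbons. The first reactant has six heavy atoms and the second nine. Nitrogen is among the reacting atoms of the first reaction; in the second the reacting atoms are four carbons, and the nitrogen and both oxygens stand outside them.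

B: Line up the moving hydrogen against the moving amide group.

A: Read off the two drawings, one or more of the bonds that form or break in the first reaction end at a hydrogen atom, in the second reaction none does; both start from one molecule and end as one; the two are paired because their electronic barriers lie within 5.0 kcal/mol, their heavy atoms within three, they share no molecule and are not of one class. The first reaction's barrier is the higher in both: by 4.0 kcal/mol in electronic energy and by 2.0 kcal/mol in free energy (low modes after Grimme, 1 M), a gap narrower by 2.0 kcal/mol. Zero-point energy gives -2.0, the step to enthalpy +0.2, the step to free energy -0.6 and the last step +0.4 kcal/mol to the first reaction's barrier less the second's: in sum -2.0 kcal/mol, from +4.0 kcal/mol in electronic energy to +2.0 kcal/mol in free energy (low modes after Grimme, 1 M); a plus raises the first reaction's barrier against the second's. No other step moves the gap as far as zero-point energy does; that step leads in 74 of every 100 pairs of this kind (a hydrogen at the changing bonds in one reaction alone; both from one molecule to one) drawn as this one is, computed alike, in which one step leads at all. With zero-point energy the first reaction's barrier changes by -3.9 and the second reaction's by -1.9 kcal/mol: the lower step, by 2.0 kcal/mol, is the first reaction's.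

B: C14-H14 breaks in the methyl group on ring atom C6.

A: In the calculation, the first reaction has seven modes above 2,500 cm-1 in the reactant and six at the saddle point; the second has nine and nine; in both the first count equals the number of bonds to hydrogen atoms; in the first reaction one bond to hydrogen breaks, C14-H14, and one such mode is missing at the saddle point; in the second reaction none breaks and none is missing. Sorted by bonds to hydrogen and everything else, the modes above 2,500 cm-1 move the first reaction's barrier by -4.2 and the second's by -0.7 kcal/mol: the first reaction's part is the lower by 3.5 kcal/mol; all other modes together move the first's by +0.3 and the second's by -1.2 kcal/mol. With a moving hydrogen on one side and a moving amide group on the other, in this pair, as in 79 of 100 of its kind, the lower zero-point step is that of the reaction with a hydrogen among the atoms whose bonds form or break; here every pair of the kind is counted, whichever step leads, and only the two zero-point steps are compared. The modes above 2,500 cm-1 are the stretches of the bonds to hydrogen; in the first reaction the hydrogen whose bond breaks has no such stretch at the saddle point, and that stretch's zero-point energy comes off the barrier; the modes above 2,500 cm-1 put 3.5 kcal/mol between the two zero-point steps, and all other modes together take back 1.5 kcal/mol of it.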